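`C=C[N:1]=[N+:2]=[N-:3].FC(F)[C:9]#[CH:5]`

What does the barrier of this ring closure do when we swap the group on C9, and where at the transition state do we go looking for a difference?

Let us put the pair on the board with its labels: `C=C[N:1]=[N+:2]=[N-:3].FC(F)[C:9]#[CH:5]>>C=C[n:1]1[n:2][n:3][c:9](C(F)F)[cH:5]1`. The azide brings N1, N2 and N3, and the alkyne brings C5 and C9. Two bonds form, N1-C5 and N3-C9, and the drawn product has a new ring of five atoms: N1, N2, N3, C9 and C5. In this member the alkyne carries a difluoromethyl group on C9. In the other member, `[CH:5]#[C:9]c1ncco1` takes the place of `[CH:5]#[C:9]C(F)F`, C9 carries an oxazol-2-yl group, and the product is `C=C[n:1]1[cH:5][c:9](-c2ncco2)[n:3][n:2]1`. Everything else on the board stays: the same azide `C=CN=[N+]=[N-]`, the same hydrogen on C5. So the change sits directly on an atom that gains a bond, while C5, at the other end of the triple bond, carries only its hydrogen.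

Two things are open. Does the barrier move at all when the group changes, and in which direction? And does N3-C9, the bond formed right at the substituted carbon, stand differently from N1-C5 at the saddle point in one member than in the other?

Energies come next. The setting, unless another is named: electronic energy, ωB97M-V/def2-TZVP//B3LYP-D3(BJ)/def2-SVP, the gas phase, with a barrier measured from the separated molecules. Going through the pair, from the oxazol-2-yl member to the difluoromethyl member the barrier in electronic energy above the separated molecules at ωB97M-V/def2-TZVP//B3LYP-D3(BJ)/def2-SVP in the gas phase goes down by 1.5 kcal/mol, from 20.0 kcal/mol to 18.5 kcal/mol.

Now we turn to the two saddle points. Charges are IAO charges and bond orders are Wiberg bond orders in the IAO basis, at B3LYP-D3(BJ)/def2-SVP. The group stands on C9. The bond to ask about next is N3-C9, set against N1-C5 in each member. In the calculation, at the transition state of the difluoromethyl member, N1-C5 and N3-C9 are about equally far along, and N1-C5 and N3-C9 are about equally far along at the transition state of the oxazol-2-yl member.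

What place on the path do these structures take, nearer the separated molecules or nearer the ring? The transition state is early in both members.

What about the charges on N1, N3, C5 and C9, the share of bond change, and how evenly the two bonds form? The two members are about the same in the mean share of their change in bond order that the two forming bonds have made, the charge on N1, the charge on N3, the charge on C5, the charge on C9 and the synchronicity, all at the transition state.

Where does each step end? Both end at the drawn ring, with the group on C9 next to N3. The reaction energy in electronic energy between the separate, relaxed molecules of the two sides at ωB97M-V/def2-TZVP//B3LYP-D3(BJ)/def2-SVP in the gas phase for the oxazol-2-yl member, -76.0 kcal/mol, and that for the difluoromethyl member, -76.7 kcal/mol, are about the same.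

One more look at the two barriers: the barrier in electronic energy above the separated molecules at B3LYP-D3(BJ)/def2-SVP in the gas phase for the oxazol-2-yl member, 14.4 kcal/mol, is higher than that for the difluoromethyl member, 12.6 kcal/mol.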